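`C[CH:8]=[CH2:6].NC(=O)C[CH:2]=O`

Four atoms make up the ring in which the bonds change at the saddle point: C2, H2, C6 and C8. The two molecules are propene, `C[CH:8]=[CH2:6]`, and an aldehyde that also carries a primary amide group, `NC(=O)C[CH:2]=O`. C2 is the carbon of the aldehyde group and H2 is the hydrogen on it. C8 is the inner carbon of the alkene and bears the methyl group; C6 is the methylene end.

The product `C[CH:8]([C:2](=O)CC(N)=O)[CH3:6]` tells what has to happen. C2-H2 breaks. C6-H2 forms, which turns the methylene end into a methyl group. C8-C2 forms, which places the acyl carbon on the inner carbon of the alkene and makes the aldehyde a ketone. C8-C6 drops to a single bond. The carbonyl oxygen on C2, the methylene group next to it and the amide group keep their bonds as drawn. In the whole, the aldehyde's carbon and hydrogen add across the double bond of propene: `C[CH:8]=[CH2:6].NC(=O)C[CH:2]=O>>C[CH:8]([C:2](=O)CC(N)=O)[CH3:6]`.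

The saddle point and the minima on both sides were optimised at B3LYP-D3(BJ)/def2-SVP in the gas phase; each further level is a single point on those geometries. Two questions are open. By how much does the barrier of this step differ when the energy is taken at another level? And how high is it at each of them?

On the convention, what follows is electronic energy at B3LYP-D3(BJ)/def2-SVP in the gas phase wherever nothing else is named, with each barrier counted from the separated molecules.

The shifts stand ahead of the barriers, and the opening case is the same basis set with the dispersion correction left away: in electronic energy in the gas phase, the change from B3LYP-D3(BJ)/def2-SVP to B3LYP/def2-SVP//B3LYP-D3(BJ)/def2-SVP raises the barrier, counted from the separated molecules, by 6.5 kcal/mol. For the next level, in electronic energy in the gas phase, the change from B3LYP-D3(BJ)/def2-SVP to M06-2X/def2-TZVP//B3LYP-D3(BJ)/def2-SVP raises the barrier, counted from the separated molecules, by 1.3 kcal/mol. For the remaining level, in electronic energy in the gas phase, the change from B3LYP-D3(BJ)/def2-SVP to ωB97M-V/def2-TZVP//B3LYP-D3(BJ)/def2-SVP raises the barrier, counted from the separated molecules, by 2.3 kcal/mol.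

Now the heights themselves, for this one saddle point: the barrier in electronic energy above the separated molecules in the gas phase, always with the saddle point and the minima on both sides as optimised at B3LYP-D3(BJ)/def2-SVP, comes to 45.2 kcal/mol at B3LYP-D3(BJ)/def2-SVP, 51.7 kcal/mol at B3LYP/def2-SVP, 46.5 kcal/mol at M06-2X/def2-TZVP and 47.6 kcal/mol at ωB97M-V/def2-TZVP.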